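`C=[C:2](C)/[C:7](N)=[C:1](/N)[NH:9]N`

Three kinds of substituent sit around the reacting centre of this small molecule. C1 carries an amino group and the nitrogen N9, C7 carries a second amino group, and C1 and C7 are joined by a double bond as drawn. C2 is attached to C7 by a single bond and bears a methyl group and a methylene end. N9 itself holds one hydrogen and a terminal amino group, which places a nitrogen-nitrogen bond right next to the reacting atoms.

The step as drawn is `C=[C:2](C)/[C:7](N)=[C:1](/N)[NH:9]N>>C=[C:2](C)[NH:9]N.N[C:7]#[C:1]N`. Read from the two sides, N9-C2 forms, while C7-C2 and N9-C1 break. One fragment keeps the methyl group and the methylene end on C2 and carries N9 there. The other fragment is left with C7 and C1, each with its amino group, and C1-C7 appears in it as a triple bond. At the transition state N9, C1, C7 and C2 form a ring of four atoms.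

Working from these structures alone, the forecaster reasoned that a shift of nitrogen from C1 to C2 through a four-centre array would be orbitally disfavoured. It expected the change of C1-C7 from a double to a triple bond to cost a great deal of bonding energy. The two amino groups should repay that cost only in part, and the forecaster concluded that both burdens would enter the barrier. The forecaster thought the lone pair on N9 and the neighbouring nitrogen would make N9 a soft migrating group. N9-C1 should therefore change first, with N9 sliding toward C2 and straddling both carbons in a bridge. C7-C2 was thought to let go only once that bridge stood, because its scission would create the costly triple bond. The forecaster pictured a late transition state on a path in two stages through a single saddle, with nitrogen migration followed by carbon-carbon cleavage.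

Three matters are open at this point: the height of the barrier, the place of the saddle on the path, and the sequence of the bond changes. For what follows, energies are given in electronic energy at B3LYP-D3(BJ)/def2-SVP in the gas phase, unless something else is named, and a barrier is counted from the minimum at the reactant end of the path. Throughout, by bond order is meant the Wiberg bond order in the IAO basis, by charge the IAO charge.

Where along the path does the saddle lie? The transition state comes at 51% of the stretch of the path in which the bonds change. Three bonds claim attention in this region: N9-C2, N9-C1 and C7-C2. At 50% of the stretch of the path in which the bonds change the electronic energy at B3LYP-D3(BJ)/def2-SVP in the gas phase is 83.3 kcal/mol above the minimum at the reactant end of the path, with N9-C2 at 1.55 Å (bond order 0.83), C7-C2 at 1.58 Å (0.82), N9-C1 at 2.08 Å (0.36). In the calculation the step carries an 83.3 kcal/mol barrier in electronic energy above the minimum at the reactant end of the path at B3LYP-D3(BJ)/def2-SVP in the gas phase, and beside it stands an 87.5 kcal/mol barrier in electronic energy above the minimum at the reactant end of the path at ωB97M-V/def2-TZVP//B3LYP-D3(BJ)/def2-SVP in the gas phase. On the height of the saddle, the blind forecast of 55.0 kcal/mol for the barrier in electronic energy above the minimum at the reactant end of the path at B3LYP-D3(BJ)/def2-SVP in the gas phase came out 28.3 kcal/mol too low. The blind forecast that the transition state would be late does not hold: judged by how far the bond changes have come, the transition state is central.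

Do the bonds change together or one after the other? N9-C2 reaches half of its change at 33% of the stretch of the path in which the bonds change; N9-C1 reaches half of its change at 42% of that stretch; C7-C2 reaches half of its change at 72% of that stretch. Along the path C7-C2 lags behind N9-C2. The blind forecast that N9-C1 would change before C7-C2 along the path holds: along the path C7-C2 lags behind N9-C1. For the shape of the profile, the forecast that the path would run in two stages does not hold: the path runs in one stage.

Beyond the saddle the bonds to read are C7-C2 and N9-C1, with N9-C2 beside them. At 99% of the stretch of the path in which the bonds change the electronic energy at B3LYP-D3(BJ)/def2-SVP in the gas phase is 55.0 kcal/mol above the minimum at the reactant end of the path, with N9-C2 at 1.42 Å (bond order 1.05), C7-C2 at 2.51 Å (0.05), N9-C1 at 2.78 Å (0.01). At 99% of that stretch the path is not yet at its end: the energy there lies 18.4 kcal/mol above the minimum at the product end of the path. The step as a whole comes with a reaction energy in electronic energy between the minima at the two ends of the path at B3LYP-D3(BJ)/def2-SVP in the gas phase that comes to 36.6 kcal/mol.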